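`CC[C:1]1=[CH:6][CH:7]=[CH:5]C1.N#C[C:2](C#N)=[CH2:3]`

Which bonds change in the step drawn here, and where does this step stand within its class?

An ethyl group sits on C1 and two cyano groups sit on C2 in `CC[C:1]1=[CH:6][CH:7]=[CH:5]C1.N#C[C:2](C#N)=[CH2:3]>>CC[C@:1]12C[C@H:5]([CH:7]=[CH:6]1)[C:2](C#N)(C#N)[CH2:3]2`. The step drawn here, read from left to right, is a Diels-Alder reaction. The left side holds two molecules. The first, `CC[C:1]1=[CH:6][CH:7]=[CH:5]C1`, is a cyclopentadiene: a five-membered ring in which C1-C6 and C7-C5 are drawn double and an unlabelled methylene links C1 with C5. C5 bears one hydrogen. The second, `[CH2:3]=[C:2](C#N)C#N`, is an alkene with C3-C2 drawn double, and C3 is its methylene end. The right side holds one molecule, `CC[C@@:1]12[CH:6]=[CH:7][C@@H:5](C1)[C:2](C#N)(C#N)[CH2:3]2`, a bicyclic compound. C1-C3 and C5-C2 are the new bonds on the product side. They complete a six-membered ring of C1, C6, C7, C5, C2 and C3, and the unlabelled methylene of the diene now bridges C1 and C5 across that ring. C3-C2 drops to a single bond. C1-C6 drops to a single bond, C7-C5 drops to a single bond, and C6-C7 rises to a double bond. The product is drawn with defined stereochemistry at C1 and C5.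

One set of geometries, optimised at B3LYP-D3(BJ)/def2-SVP, serves both levels; reaction energies are differences between the separate, relaxed molecules of the two sides; electronic energies in the gas phase are used throughout. This step's reaction energy is -28.8 kcal/mol at M06-2X/def2-TZVP and -32.3 kcal/mol at ωB97M-V/def2-TZVP: a shift of -3.5 kcal/mol. Within the class, over 4,069 counted steps, the same change of level shifts the reaction energy by -2.7 kcal/mol in the median, by -4.1 kcal/mol to -1.8 kcal/mol in eight of ten; this step, one of those counted, lies inside that span. As to a further step of the class, the reaction energy at ωB97M-V/def2-TZVP is estimated as the one at M06-2X/def2-TZVP less 2.7 kcal/mol, give or take 1.4 kcal/mol, that span's farthest reach from its median; such a margin covers the move from one level to the other and says nothing of the error left at the second. This step by the rule: -28.8 kcal/mol less 2.7 kcal/mol comes to -31.5 kcal/mol; the calculation at ωB97M-V/def2-TZVP has -32.3 kcal/mol; the two values lie 0.8 kcal/mol apart, inside the margin.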